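How close can one get to this step's barrier and transition state from the drawing alone?

Begin with what the forecaster had in hand. The forecaster saw the two structures, the bonds that change, the level, the medium and what was asked. It saw no number of the calculation. So you should look at the same drawing:

`C[C@@H](C1OCCO1)[CH:4]=[O+:1][BH-:9](C)C>>C[C@@H](C1OCCO1)[CH2:4][O:1][B:9](C)C`

As drawn, from left to right, this step is a hydride shift from boron to carbon in the Lewis adduct of a borane and a carbonyl compound.

Now read the left side slowly. O1 is double-bonded to C4 and singly bonded to B9. O1 carries a formal plus charge and B9 a formal minus charge. B9 also holds two methyl groups and H9. C4 holds its own hydrogen and a branched carbon, and that carbon bears a methyl group and a ring. The ring is five-membered and contains two oxygen atoms. On the right side, the former H9 sits on C4, and the formal charges are gone. The H9-C4 bond forms, the B9-H9 bond breaks, and C4-O1 drops to a single bond.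

From there the forecaster began to reason. It reasoned that the boron-hydrogen bond on the anionic boron would be weak. It expected a strong carbon-hydrogen bond to take its place. A neutral trigonal boron with a good bond to oxygen should add to the gain. The forecaster thought the path of the hydrogen from boron to carbon would force an acute angle at H9. It judged that angle to be the main cost of the barrier. It expected the small size of the hydrogen to ease that cost. The short reach between boron and carbon should ease it as well. The forecaster thought the alkyl branch on C4 would make that carbon less electrophilic and add a little to the barrier. It reasoned that a strongly downhill step with a small, mobile hydrogen should have an early transition state. It expected B9-H9 to stretch somewhat and H9-C4 to stay long.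

Now turn to the calculation. Unless something else is named, an energy here is an electronic energy at PBE0-D3(BJ)/def2-TZVP on geometries from B3LYP-D3(BJ)/def2-SVP in the gas phase, and a barrier is counted from the reactant at its lowest located minimum. For the step as a whole, the calculation arrives at a reaction energy in electronic energy between the separate, relaxed molecules of the two sides at PBE0-D3(BJ)/def2-TZVP//B3LYP-D3(BJ)/def2-SVP in the gas phase that comes to -44.7 kcal/mol. On the way across, the molecule has to pass a 12.6 kcal/mol barrier in electronic energy above the reactant at its lowest located minimum at PBE0-D3(BJ)/def2-TZVP//B3LYP-D3(BJ)/def2-SVP in the gas phase. The blind forecast of 12.0 kcal/mol for the barrier in electronic energy above the reactant at its lowest located minimum at PBE0-D3(BJ)/def2-TZVP//B3LYP-D3(BJ)/def2-SVP in the gas phase came out 0.6 kcal/mol too low, which counts as a hit.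

Next, take the geometry, bond by bond, with the bond that breaks. The reactant has B9-H9 measuring 1.23 Å at the reactant end of the path. The saddle point has B9-H9 measuring 1.26 Å at the transition state. The forecast of 1.35 Å for B9-H9 came out 0.09 Å too long, which counts as a hit.

Then look at the bond that forms. The product has H9-C4 measuring 1.10 Å at the product end of the path. The saddle point has H9-C4 measuring 1.93 Å at the transition state. The forecast of 1.50 Å for H9-C4 came out 0.43 Å too short.

Lengths are one way of looking at that structure, and the electrons give another. The charges are IAO charges and the bond orders are of Wiberg's kind, in the IAO basis, at B3LYP-D3(BJ)/def2-SVP. For boron, the pair of charges is B9 with a charge of 0.08 e at the reactant end of the path and B9 with a charge of 0.17 e at the transition state. The migrating hydrogen has H9 with a charge of -0.07 e at the reactant end of the path and H9 with a charge of -0.02 e at the transition state. The receiving carbon has C4 with a charge of 0.30 e at the reactant end of the path and C4 with a charge of 0.32 e at the transition state.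

The bond orders come next. The saddle point has H9-C4 with a bond order of 0.10 and B9-H9 with a bond order of 0.80. The two bonds to oxygen stand as C4-O1 with a bond order of 1.52 and B9-O1 with a bond order of 0.40. H9-C4 has covered 10% of the way to its product bond order, and B9-H9 has covered 16% of the way to its product bond order. The two forming and breaking bonds have made 13% of their change in bond order on average. Along the path the bonds change in one stage. As to the place of the transition state on the path, the blind forecast that the transition state would be early holds: the transition state is early.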